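What is the barrier of the step `FC(F)(F)[C:8]#[N+:4][O-:1].C[C@H](Br)[CH:3]=[O:9]>>C[C@H](Br)[C@H:3]1[O:1][N:4]=[C:8](C(F)(F)F)[O:9]1` in two kinds of calculation on one set of geometries, where does it stand among the steps of its class, and what allowance belongs to a next step of that class?

In `[O-:1][N+:4]#[C:8]C(F)(F)F` a trifluoromethyl group sits on C8, and C8 is joined by a triple bond to N4. N4 carries a formal positive charge and is bonded to O1, which carries a formal negative charge. In `C[C@H](Br)[CH:3]=[O:9]` C3 is the carbon of an aldehyde group: it bears one hydrogen and a double bond to O9. Next to C3 stands a carbon with a bromine, a methyl group and a hydrogen, drawn with a defined configuration. That carbon lies outside the reacting atoms, and its bonds stay as drawn. The step drawn here, read from left to right, is a 1,3-dipolar cycloaddition of a nitrile oxide to a carbonyl group.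

The nitrile oxide contributes O1, N4 and C8; the aldehyde group contributes C3 and O9. Two bonds form, each between the two molecules: C8-O9 joins the carbon end of the nitrile oxide to the aldehyde oxygen, and O1-C3 joins its oxygen end to the aldehyde carbon. In the same step C8-N4 drops from a triple to a double bond, and O9-C3 drops to a single bond. The formal charges on N4 and O1 are gone from the product as drawn. At the transition state the reacting atoms form a ring of five atoms.

The product holds a new five-membered ring, closed through O1, N4, C8, O9 and C3. In it C3 bears O1, O9, its hydrogen and the bromine-bearing side chain, and is drawn as a new stereocentre. C8 bears the trifluoromethyl group and O9, with its double bond to N4.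

The geometries come from B3LYP-D3(BJ)/def2-SVP; the barriers, electronic energies in the gas phase, count from the separated molecules. 10.4 kcal/mol at B3LYP-D3(BJ)/def2-SVP, 12.9 kcal/mol at ωB97M-V/def2-TZVP: this step's barrier moves by +2.5 kcal/mol between the two. Of its class 42 steps are computed alike: for them that move has a median of +2.0 kcal/mol, and eight of ten lie between +1.5 kcal/mol and +2.7 kcal/mol: this step lies inside that span. A next step of this class computed alike: its barrier at B3LYP-D3(BJ)/def2-SVP plus the class's median, give or take 0.7 kcal/mol, is what to expect at ωB97M-V/def2-TZVP: it held in eight of ten or more of these steps. On this step itself 10.4 kcal/mol with the median added gives 12.4 kcal/mol, 0.5 kcal/mol from the 12.9 kcal/mol at ωB97M-V/def2-TZVP: within that allowance; with nothing added the two barriers lie 2.5 kcal/mol apart; this step is one of the 42 steps counted.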